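Which bonds have to be made and broken in `CC(C)/[CH:3]=[S+:9]/[O-:4].Fc1c(F)c(F)c([C:5]#[CH:2])c(F)c1F>>CC(C)[C@H:3]1[S:9][O:4][CH:2]=[C:5]1c1c(F)c(F)c(F)c(F)c1F`? Two bonds have to be made, C3-C5 and O4-C2. And which have to be broken outright? None: every pair of atoms bonded on the left stays bonded on the right. What happens, then, to the bonds already there? C3-S9 drops to a single bond. C5-C2 is a triple bond on the left and a double bond on the right.

Now read the partners, one at a time. In the sulfine, C3 carries a hydrogen and an isopropyl group and is doubly bonded to S9, and S9 is singly bonded to O4. As drawn, S9 bears a formal positive charge and O4 a formal negative charge. You have a chain of three atoms, with C3 and O4 as its ends and S9 in the middle. The other partner is a terminal alkyne: C2 carries a hydrogen and C5 carries the pentafluorophenyl ring. None of the bonds of that ring is among those that change.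

Which end goes where? C3 bonds to C5, the carbon with the ring on it, and O4 bonds to C2, the carbon with the hydrogen. Each of these four end atoms takes one new partner, so a ring closes: walk from C3 to S9, on to O4, on to C2, on to C5 and back to C3. In the product the formal charges are gone, and the double bond stands between C2 and C5. The isopropyl group on C3 and the pentafluorophenyl ring on C5 sit on neighbouring ring atoms, and C3 is a stereocentre as drawn, with its hydrogen, the isopropyl group, S9 and C5 around it.

At the saddle point the reacting atoms form a ring of five atoms: C3, S9, O4, C2 and C5. How high is that saddle point?

Energies are electronic, at B3LYP-D3(BJ)/def2-SVP; the barrier is counted from the complex of the two partners; each number in a solvent rests on single points at the gas-phase geometries and is set against the gas phase; 0.5 kcal/mol or less counts as about the same. For this step the calculation finds a barrier of 16.9 kcal/mol in the gas phase. The conductor-like model raises the barrier by 1.6 kcal/mol in acetonitrile and raises it by 0.8 kcal/mol in toluene. SMD raises the barrier by 1.2 kcal/mol in acetonitrile and raises it by 0.4 kcal/mol in toluene: the second counts as about the same as in the gas phase. Which of the two continuum models is used, the conductor-like one or SMD, moves the barrier by no more than 0.5 kcal/mol for either solvent. Charges are IAO charges. The labelled atoms are C3, S9 and O4 of the sulfine and C5 and C2 of the alkyne, and at them C3-C5 and O4-C2 form, C3-S9 drops to a single bond and C5-C2 goes from a triple to a double bond. At the transition state the labelled atoms bear 0.47 e less charge, signs aside, than at the reactant end of the path. Of every 100 steps computed alike whose labelled atoms bear over 0.10 e less charge, signs aside, at the transition state, acetonitrile in the conductor-like model lowers the barrier in 31, leaves it about the same in 36 and raises it in 33: this step is one of the 33 with the higher barrier; in SMD acetonitrile raises this step's barrier. The def2-SVP basis is too small for the bonds of oxidised sulfur. On the same geometries the more reliable ωB97M-V/def2-TZVP gives this step a gas-phase barrier of 25.4 kcal/mol.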